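Which bonds have to be made and broken, atom by atom, in `N#Cc1cccc(/[CH:6]=[CH:3]/[CH:2]=[CH:7]\[CH:4]=[CH2:9])c1>>N#Cc1cccc([C@H:6]2[CH2:9][CH:4]=[CH:7][CH:2]=[CH:3]2)c1`?

The step drawn here, read from left to right, is a 6 pi electrocyclic ring closure.

What is the molecule on the left? It is an open chain of six carbons, running C6, C3, C2, C7, C4, C9, in which double and single bonds alternate. C3-C6, C7-C2 and C9-C4 are drawn double; C2-C3 and C4-C7 are drawn single.

How do the double bonds stand as drawn? At C3-C6 the benzene ring and C2 lie on opposite sides, a trans arrangement. At the middle double bond, C7-C2, the chain atoms C3 and C4 lie on the same side, a cis arrangement. C9-C4 is the terminal double bond of the chain.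

What sits at the two ends of the chain? C6 bears one hydrogen and the benzene ring, which has a cyano group meta to the chain. C9 is a methylene end with two hydrogens. C3, C2, C7 and C4 each bear one hydrogen.

Which bonds change? C9-C6 is the new bond, joining the two ends of the chain, and it is the one bond made; none breaks. C9-C4, C7-C2 and C3-C6 each drop to a single bond. C2-C3 and C4-C7 each rise to a double bond. The benzene ring and the cyano group keep all their bonds as drawn.

What is new on the right? The product contains a six-membered carbocycle, a cyclohexadiene. C6 is now a ring stereocentre, drawn as one enantiomer, and bears the benzene ring and one hydrogen. C9 is now a ring methylene.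

Gas phase, electronic energies, barriers from the reactant at its lowest located minimum; the geometries come from B3LYP-D3(BJ)/def2-SVP.

27.9 kcal/mol at B3LYP-D3(BJ)/def2-SVP, 29.1 kcal/mol at ωB97M-V/def2-TZVP: this step's barrier moves by +1.2 kcal/mol between the two. In its class, 171 steps computed alike, the same change comes to +1.8 kcal/mol in the median and to between +1.0 kcal/mol and +3.1 kcal/mol in eight of ten: this step lies inside that span. The barrier at B3LYP-D3(BJ)/def2-SVP with the class's median added came within 1.3 kcal/mol of the barrier at ωB97M-V/def2-TZVP in eight of ten or more of these steps: allow for as much on a next step of the class. For this step the sum is 29.7 kcal/mol and the barrier at ωB97M-V/def2-TZVP 29.1 kcal/mol: 0.6 kcal/mol apart, within the allowance.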